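Student: If I only have the drawn structures of this fragmentation, how high a barrier and what kind of transition state can I read out of them?

Tutor: Let me walk you through what a forecaster made of it, and then through the calculation. The reactant is `C[CH:6]([C:1](=O)O)[C:9](=O)[O:4]O`, and it falls apart into `C[CH:6]=[C:9]=O` and `O=[C:1](O)[O:4]O`. On seeing the structures, the forecaster pictured a ring of the four atoms C6, C1, O4 and C9 through which all the electrons would move at once. The forecaster reasoned that such a shift should be costly, since the migrating oxygen would have to bridge two carbons that stand apart from each other. It reasoned further that the new pi bond of the products would develop only once the sigma bonds had loosened. The forecaster thought that some help would come from the acyl nature of C1, because the approach of O4 would look like an attack on a carbonyl carbon. It expected the methyl group and the hydrogen on C6 to steady the growing ketene. With no strong polar help in sight, the forecaster guessed a barrier of the size it thought usual for a four-centre rearrangement. Both breaking bonds were expected to be stretched at the saddle point, and the forecaster thought that the carbon-carbon bond would be the longer of the two. On the place of the transition state along the path, the forecaster guessed central.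

Now the structures themselves. O4 is bonded to C9 in the reactant and to C1 in the peroxycarbonic acid. The acid carbon C1 leaves C6, and the drawn ketene has a double bond where C6 and C9 were singly bonded.

The geometry comes next. The optimised saddle point has the four reacting atoms in a ring and shows a single imaginary frequency of 349i cm-1. Take the carbon-carbon bond: the path begins with C6-C1 measuring 1.53 Å at the reactant end of the path, and at the top one finds C6-C1 measuring 1.74 Å at the transition state. On this distance, the forecast of 2.05 Å for C6-C1 is 0.31 Å longer than the calculated value. The carbon-oxygen bond on the peracid side starts as C9-O4 measuring 1.34 Å at the reactant end of the path, and the saddle point has C9-O4 measuring 2.28 Å at the transition state. The forecast of 1.85 Å for C9-O4 is 0.43 Å shorter than the calculated value. The new bond appears as C1-O4 measuring 1.50 Å, on its way to C1-O4 measuring 1.35 Å at the product end of the path.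

How far has each bond come? A word on the yardstick: the bond orders are of Wiberg's kind, in the IAO basis and the charges are IAO charges. By that yardstick C9-O4 has made 88% of its change in bond order at the transition state, and C1-O4 has made 73% of its change in bond order. For the remaining bond, C6-C1 has made 36% of its change in bond order. The calculation also says that at the transition state, C6-C1 is less advanced than C9-O4, and that at the transition state, C1-O4 is further along than C6-C1. The bond between the two ketene carbons shows up as C6-C9 with a bond order of 1.22 at the transition state. Over the whole set, on average the three forming and breaking bonds stand at 66% of their change in bond order. Concerning the place of the saddle point on the path, the blind forecast that the transition state would be central does not hold: the saddle point is late.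

Which bond carries the motion over the top? In the calculated mode, of the stretching of the three forming and breaking bonds in the imaginary mode, C6-C1 makes up 56%, and of the stretching of the three forming and breaking bonds in the imaginary mode, C9-O4 makes up 34%.

Finally the energies, with the convention stated once: what follows is electronic energy at B3LYP-D3(BJ)/def2-SVP in the gas phase wherever nothing else is named, with each barrier counted from the minimum at the reactant end of the path. The two ends of the path are separated by a reaction energy of 30.6 kcal/mol in electronic energy between the minima at the two ends of the path at B3LYP-D3(BJ)/def2-SVP in the gas phase. A check with a second functional yields a barrier in electronic energy above the minimum at the reactant end of the path at M06-2X/def2-TZVP//B3LYP-D3(BJ)/def2-SVP in the gas phase that comes to 65.3 kcal/mol. The climb from the reactant minimum comes out as a barrier in electronic energy above the minimum at the reactant end of the path at B3LYP-D3(BJ)/def2-SVP in the gas phase that comes to 66.4 kcal/mol. Set against that number, the blind forecast of 48.0 kcal/mol for the barrier in electronic energy above the minimum at the reactant end of the path at B3LYP-D3(BJ)/def2-SVP in the gas phase lies 18.4 kcal/mol under the calculated value.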